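`CC[C@@:6]1(F)[CH:8]=[CH:9][C:3]1=O`

The forecaster pictured the two groups on C6 turning during the opening of the ring, one inward toward C9 and one outward. The reactant `CC[C@@:6]1(F)[CH:8]=[CH:9][C:3]1=O` is a four-membered ring of C3, C6, C8 and C9: C3 carries the carbonyl oxygen, C6 carries fluorine and an ethyl group, and C8 and C9 share the ring double bond. In the product `CC/[C:6](F)=[CH:8]/[CH:9]=[C:3]=O` that ring is gone. C3-C6 breaks, C3-C9 rises to a double bond, C8-C6 rises to a double bond and C9-C8 drops to a single bond. The step drawn here, read from left to right, is an electrocyclic ring opening of a cyclobutenone to a vinylketene.

The forecaster inferred from the drawn product that the fluorine would turn inward and the ethyl group outward. It reasoned that the filled lone pairs of an inward fluorine would interact unfavourably with the developing pi system. An outward fluorine should have let those lone pairs mix in a stabilising way, and the forecaster judged the drawn path to be the disfavoured one. An outward ethyl group should be the cheap option. The forecaster expected the inward fluorine to add to the barrier of the parent opening. It expected C3-C6 to be stretched well beyond a normal single bond at the transition state, with bond breaking and pi reorganisation going together. The forecaster judged the overall step to be roughly thermoneutral to mildly downhill, and it expected a central transition state.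

The energies come next, and unless something else is named, an energy here is a free energy (harmonic, 1 M) at ωB97M-V/def2-TZVP on geometries from B3LYP-D3(BJ)/def2-SVP in the gas phase, and a barrier is counted from the minimum at the reactant end of the path. The path runs in one stage, and the saddle point between the two minima carries a single imaginary frequency of 714i cm-1. How high does that saddle point stand? With the saddle point and the minima on both sides kept as optimised at B3LYP-D3(BJ)/def2-SVP, the barrier in free energy (harmonic, 1 M) above the minimum at the reactant end of the path in the gas phase comes to 31.4 kcal/mol at B3LYP-D3(BJ)/def2-SVP, 35.1 kcal/mol at M06-2X/6-31G(d), 34.0 kcal/mol at M06-2X/def2-TZVP, 32.9 kcal/mol at PBE0-D3(BJ)/def2-TZVP and 35.1 kcal/mol at ωB97M-V/def2-TZVP. The blind forecast of 35.0 kcal/mol for the barrier in free energy (harmonic, 1 M) above the minimum at the reactant end of the path at ωB97M-V/def2-TZVP//B3LYP-D3(BJ)/def2-SVP in the gas phase came out 0.1 kcal/mol too low, which counts as a hit. The path ends at the vinylketene, and the calculation has a reaction energy in free energy (harmonic, 1 M) between the minima at the two ends of the path at ωB97M-V/def2-TZVP//B3LYP-D3(BJ)/def2-SVP in the gas phase that comes to -6.7 kcal/mol.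

How far does the ring bond stretch? The optimised structures have C3-C6 at 1.58 Å at the reactant end of the path and C3-C6 at 2.11 Å at the transition state. The forecast of 2.15 Å for C3-C6 came out 0.04 Å too long, which counts as a hit. The bond orders are of Wiberg's kind, in the IAO basis and the charges are IAO charges, at B3LYP-D3(BJ)/def2-SVP. The carbonyl carbon appears as C3 with a charge of 0.35 e at the reactant end of the path and as C3 with a charge of 0.38 e at the transition state. The carbon bearing fluorine and the ethyl group appears as C6 with a charge of 0.26 e at the reactant end of the path and as C6 with a charge of 0.22 e at the transition state. The saddle point has a bond order of 0.40 for C3-C6, and C3-C6 stands at 59% of its change in bond order. The remaining changing bonds carry a bond order of 1.34 for C3-C9, a bond order of 1.30 for C8-C6 and a bond order of 1.42 for C9-C8. The blind forecast that the transition state would be central holds: the transition state is central.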